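In `[CH3:1][OH:9].C[C:3](c1c(F)c(F)c(F)c(F)c1F)=[O:2]>>[CH2:1]=[O:9].C[C@H:3](c1c(F)c(F)c(F)c(F)c1F)[OH:2]`, which bonds change, and how far does the barrier of such a step move between two kinds of calculation?

Start with the bonds: H1-C3 forms and H9-O2 forms, while H1-C1 breaks and O9-H9 breaks. As drawn, from left to right, this step is an uncatalysed transfer of two hydrogens from an alcohol to a carbonyl group.

Take the left side one molecule at a time. The alcohol `[CH3:1][OH:9]` is methanol. Its carbon, C1, carries three hydrogens, H1 among them, and has a single bond to O9, which carries H9. The ketone `C[C:3](=[O:2])c1c(F)c(F)c(F)c(F)c1F` is pentafluoroacetophenone. Its carbonyl carbon, C3, has a double bond to O2 and carries a methyl group and a six-membered carbon ring. Five carbons of that ring each carry a fluorine, and the sixth is the ring carbon joined to C3. Neither C3 nor O2 carries a hydrogen on this side.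

Now follow the two hydrogens. H1 passes from carbon to carbon, from C1 to C3. H9 passes from oxygen to oxygen, from O9 to O2. No carbon-carbon bond changes, and every fluorine remains on its ring carbon.

On the right stand two new molecules. In formaldehyde, `[CH2:1]=[O:9]`, C1 keeps two hydrogens and C1-O9 rises to a double bond. In the secondary alcohol `C[C@@H:3]([OH:2])c1c(F)c(F)c(F)c(F)c1F`, C3-O2 drops to a single bond, C3 now bears the former H1 beside its methyl group and ring, and O2 now bears the former H9. As drawn, C3 is a stereocentre with one specified configuration.

Gas phase, electronic energies, barriers from the separated molecules; the geometries come from B3LYP-D3(BJ)/def2-SVP. From B3LYP-D3(BJ)/def2-SVP to B3LYP-D3(BJ)/def2-TZVP this step's barrier goes from 23.5 kcal/mol to 28.7 kcal/mol: by +5.2 kcal/mol. For that change the class's median is +5.5 kcal/mol over 123 steps computed alike; eight of ten lie between +4.4 kcal/mol and +6.3 kcal/mol; this step lies inside that span. In eight of ten or more of these steps the class's median, added to the barrier at B3LYP-D3(BJ)/def2-SVP, gave the barrier at B3LYP-D3(BJ)/def2-TZVP to within 1.1 kcal/mol: on a next step of the class computed alike allow for that much. On this step itself 23.5 kcal/mol with the median added gives 29.0 kcal/mol, 0.3 kcal/mol from the 28.7 kcal/mol at B3LYP-D3(BJ)/def2-TZVP: within that allowance; taken as it is, the barrier at B3LYP-D3(BJ)/def2-SVP misses that at B3LYP-D3(BJ)/def2-TZVP by 5.2 kcal/mol; this step is itself among the 123 steps counted.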